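The reaction as drawn is `CC(C)(C(F)(F)F)[C:6]#[CH:1].Cl[B:7](Cl)[Cl:3]>>CC(C)(C(F)(F)F)/[C:6](=[CH:1]/[Cl:3])[B:7](Cl)Cl`. C1 is the terminal alkyne carbon and bears one hydrogen. C6 is bonded to a quaternary carbon that carries two methyl groups and a trifluoromethyl group. B7 bears three chlorines, and Cl3 is the one that moves. The step drawn here, read from left to right, is a haloboration of an alkyne, boron and the halogen adding to one side over four centres. The bonds C6-B7 and C1-Cl3 form, and B7-Cl3 breaks.

From these structures the empty orbital on boron would be the electrophile, pulling electron density from the triple bond. The forecaster reasoned that the trifluoromethyl group would make the triple bond a poorer donor toward boron. It expected the quaternary neighbour of C6 to stand in the way of the incoming boron. The forecaster judged the four-centre arrangement to be a demanding one. The barrier should then exceed that of a simple alkyne. On the energy of the step, the forecaster argued that the new carbon-boron and carbon-chlorine bonds would outweigh the lost pi bond and boron-chlorine bond. It expected conjugation between the empty boron orbital and the new double bond to help, and it expected the quaternary neighbour to take some of that back. The step should therefore be clearly exothermic.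

Unless something else is named, an energy here is an electronic energy at ωB97M-V/def2-TZVP on geometries from B3LYP-D3(BJ)/def2-SVP in the gas phase, and a barrier is counted from the separated molecules. The calculation finds a barrier of 18.0 kcal/mol in electronic energy above the separated molecules at ωB97M-V/def2-TZVP//B3LYP-D3(BJ)/def2-SVP in the gas phase. The blind forecast of 22.0 kcal/mol for the barrier in electronic energy above the separated molecules at ωB97M-V/def2-TZVP//B3LYP-D3(BJ)/def2-SVP in the gas phase came out 4.0 kcal/mol too high.

The kind of energy can now be changed while the zero stays where it is. With zero-point energy added, the count comes to a barrier of 18.5 kcal/mol in electronic energy with zero-point energy above the separated molecules at ωB97M-V/def2-TZVP//B3LYP-D3(BJ)/def2-SVP in the gas phase. The enthalpy of activation is the difference in enthalpy between the transition state and the starting point of the count. For this quantity the saddle point stands at a barrier of 18.1 kcal/mol in enthalpy above the separated molecules at ωB97M-V/def2-TZVP//B3LYP-D3(BJ)/def2-SVP in the gas phase. Free energy brings a barrier of 31.3 kcal/mol in free energy (harmonic, 1 atm) above the separated molecules at ωB97M-V/def2-TZVP//B3LYP-D3(BJ)/def2-SVP in the gas phase. A different handling of the low modes leads to a barrier of 31.8 kcal/mol in free energy (low modes after Grimme, 1 atm) above the separated molecules at ωB97M-V/def2-TZVP//B3LYP-D3(BJ)/def2-SVP in the gas phase. A change of standard state gives a barrier of 29.4 kcal/mol in free energy (harmonic, 1 M) above the separated molecules at ωB97M-V/def2-TZVP//B3LYP-D3(BJ)/def2-SVP in the gas phase. Both changes at once give a barrier of 29.9 kcal/mol in free energy (low modes after Grimme, 1 M) above the separated molecules at ωB97M-V/def2-TZVP//B3LYP-D3(BJ)/def2-SVP in the gas phase.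

The count can also start from the complex that the alkyne and the boron compound form at the reactant end of the path. From that minimum the saddle point lies at a barrier of 22.1 kcal/mol in electronic energy above the complex of the two partners at ωB97M-V/def2-TZVP//B3LYP-D3(BJ)/def2-SVP in the gas phase. The enthalpy from there stands at a barrier of 21.0 kcal/mol in enthalpy above the complex of the two partners at ωB97M-V/def2-TZVP//B3LYP-D3(BJ)/def2-SVP in the gas phase. The same zero carries a barrier of 25.8 kcal/mol in free energy (harmonic, 1 atm) above the complex of the two partners at ωB97M-V/def2-TZVP//B3LYP-D3(BJ)/def2-SVP in the gas phase. Counted from the complex of the two partners the barrier in electronic energy at B3LYP-D3(BJ)/def2-SVP in the gas phase is 6.5 kcal/mol higher than counted from the separated molecules. One caution: in a basis of this size each partner borrows the other's basis functions once the two are close, which lowers the complex and the transition state by a few kcal/mol against the separated molecules (basis-set superposition).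

The path ends at the vinylborane `CC(C)(/C(=C/Cl)B(Cl)Cl)C(F)(F)F`. Its two ends show a reaction energy in electronic energy between the minima at the two ends of the path at ωB97M-V/def2-TZVP//B3LYP-D3(BJ)/def2-SVP in the gas phase that comes to -10.2 kcal/mol. The geometry level shows a reaction energy in electronic energy between the minima at the two ends of the path at B3LYP-D3(BJ)/def2-SVP in the gas phase that comes to -12.0 kcal/mol. The two sides as free molecules show a reaction energy in electronic energy between the separate, relaxed molecules of the two sides at ωB97M-V/def2-TZVP//B3LYP-D3(BJ)/def2-SVP in the gas phase that comes to -15.6 kcal/mol. The blind forecast of -24.0 kcal/mol for the reaction energy in electronic energy between the separate, relaxed molecules of the two sides at ωB97M-V/def2-TZVP//B3LYP-D3(BJ)/def2-SVP in the gas phase came out 8.4 kcal/mol too low.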